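`CC(=O)[C:2](C)=[N+:4]=[N-:8].FC[C:7]#[CH:9]`

Let us draw the ring of five atoms in which the bonds change and walk around it: C2, N4, N8, C7, C9. On the board the reaction stands as `CC(=O)[C:2](C)=[N+:4]=[N-:8].FC[C:7]#[CH:9]>>CC(=O)[C@:2]1(C)[N:4]=[N:8][C:7](CF)=[CH:9]1`. As drawn, from left to right, this step is a 1,3-dipolar cycloaddition of a diazo compound to an alkyne.

Take the diazo compound first. C2 carries a methyl group and an acetyl group, and it is joined by a double bond to N4, which in turn is joined to the terminal N8. N4 is drawn with a plus sign and N8 with a minus sign. In the alkyne, C7 carries the fluoromethyl group and C9 carries a hydrogen, and the two are joined by a triple bond.

Now we read across the arrow. Two bonds form, C2-C9 and N8-C7, and these two close the ring. C2-N4 drops to a single bond. C9-C7 stands as a double bond in the ring, with the fluoromethyl group still on C7. N4-N8 is drawn as a double bond on both sides of the arrow, and in the ring neither nitrogen carries a sign. In the product C2 has four different neighbours: the methyl group, the acetyl group, N4 and C9.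

Before we walk the path, we fix our terms. Throughout, the level is B3LYP-D3(BJ)/def2-SVP in the gas phase, the energies are given in electronic energy and a barrier is counted from the complex of the two partners, unless something else is named. Also, by bond order is meant the Wiberg bond order in the IAO basis.

We now follow the reaction from the reactant end. Where does the transition state lie? The transition state comes at 32% of the stretch of the path in which the bonds change. At that place the atoms to look at are C2 and C9, and N8 and C7. Once 32% of the stretch of the path in which the bonds change lies behind, the electronic energy at B3LYP-D3(BJ)/def2-SVP in the gas phase has come to 16.3 kcal/mol above the complex of the two partners; C2-C9 measures 2.18 Å (bond order 0.32), N8-C7 measures 2.30 Å (0.26). At this transition state the carbonyl group on C2 is s-trans, with its oxygen on the side of its bond to C2 away from the double bond C2-N4.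

How high is the barrier? The calculation gives a barrier of 16.3 kcal/mol in electronic energy above the complex of the two partners at B3LYP-D3(BJ)/def2-SVP in the gas phase. Beside it stands a barrier of 18.1 kcal/mol in electronic energy above the complex of the two partners at ωB97M-V/def2-TZVP//B3LYP-D3(BJ)/def2-SVP in the gas phase. Is this transition state early or late? Early or late is judged here by the bond orders: on average the two forming bonds have come 27% of their way at the transition state (early under 40%, late over 60%), which makes it early; the place on the way, in per cent of the stretch, is a second measure. The path runs in one stage.

Now we move on along the stretch and look again at C2-C9 and N8-C7. There, once 98% of the stretch of the path in which the bonds change lies behind, the electronic energy at B3LYP-D3(BJ)/def2-SVP in the gas phase has come to 31.7 kcal/mol below the complex of the two partners; C2-C9 measures 1.54 Å (bond order 0.98), N8-C7 measures 1.56 Å (0.99). From the point at 98% of that stretch the energy has 11.0 kcal/mol yet to fall to the minimum at the product end of the path. The whole step has a reaction energy of -42.7 kcal/mol in electronic energy between the minima at the two ends of the path at B3LYP-D3(BJ)/def2-SVP in the gas phase.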